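Which bonds change when `O=[C:6]1[CH2:3][C@:9](c2ccc(Br)cc2)(C(F)(F)F)[O:7]1>>O=[C:6]=[CH2:3].FC(F)(F)[C:9](c1ccc(Br)cc1)=[O:7]` runs from left to right, and how high is the barrier of that step?

C3-C9 and O7-C6 have to be broken, and C3-C6 and C9-O7 have to become double bonds. The step drawn here, read from left to right, is a [2+2] cycloreversion of a beta-lactone to a ketene and a carbonyl compound. The reactant `O=[C:6]1[CH2:3][C@:9](c2ccc(Br)cc2)(C(F)(F)F)[O:7]1` is a ring of four atoms, joined in the order C6, C3, C9, O7 and back to C6. C6 is the carbonyl carbon of the ring: it carries an exocyclic oxygen by a double bond, and its single bond to O7 makes the ring an ester. C3 is a methylene group and carries two hydrogens. C9 carries four different groups, namely the ring oxygen O7, the methylene carbon C3, a trifluoromethyl group and a para-bromophenyl group, and it is drawn as a stereocentre. The bromine, the fluorines and the phenyl ring hold no bond that changes, and the double bond from C6 to its exocyclic oxygen stands on both sides of the arrow. No bond forms between atoms that are unbonded in the reactant. The two breaks lie on opposite sides of the ring, and they leave two molecules. In the ketene `O=[C:6]=[CH2:3]`, C3-C6 is a new double bond, with the exocyclic oxygen on C6 and the two hydrogens on C3. In the carbonyl compound `FC(F)(F)[C:9](c1ccc(Br)cc1)=[O:7]`, C9-O7 is a new double bond, and C9 now bears three groups, the oxygen, the trifluoromethyl group and the para-bromophenyl group, and is a stereocentre no longer.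

Gas phase, electronic energies, barriers from the reactant at its lowest located minimum; the geometries come from B3LYP-D3(BJ)/def2-SVP. Between M06-2X/def2-TZVP and ωB97M-V/def2-TZVP this step's barrier moves by +1.0 kcal/mol: from 57.8 kcal/mol to 58.8 kcal/mol. Eight of ten of the 161 steps of its class computed alike show a move between +0.1 kcal/mol and +1.6 kcal/mol, with a median of +0.7 kcal/mol: this step lies inside that span. The barrier at M06-2X/def2-TZVP with the class's median added came within 0.9 kcal/mol of the barrier at ωB97M-V/def2-TZVP in eight of ten or more of these steps: allow for as much on a next step of the class. On this step itself 57.8 kcal/mol with the median added gives 58.5 kcal/mol, 0.3 kcal/mol from the 58.8 kcal/mol at ωB97M-V/def2-TZVP: within that allowance.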